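`C[C:4](=[C:6]=O)/[CH:9]=[C:8](\N)O`

Let us start with the bonds. Two new bonds have to be made: C8-C4 forms, and C9-C6 forms. We write the starting material on the board as `C[C:4](=[C:6]=O)/[CH:9]=[C:8](\N)O`. C4 carries a methyl group and a double bond to C6, and C6 in turn is doubly bonded to oxygen. C4 is also joined to C9, and C9 has a double bond to C8, the carbon that bears the amino group and the hydroxyl group. In the product `C[C:4]12[C:6](=O)[CH:9]1[C:8]2(N)O` C4 is bonded to C6, C9 and C8 alike, C6 keeps its oxygen as a carbonyl group, and two three-membered rings share the C4-C9 edge. Along the way C8-C9 drops to a single bond, and C4-C6 drops to a single bond. At the saddle point the reacting atoms form a ring of four atoms, C4, C6, C9 and C8.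

The saddle point and the minima on both sides of it were optimised at B3LYP-D3(BJ)/def2-SVP, and every other level is a single point on those geometries. So we have questions for the board. How high is the climb to this saddle point? How much does that number move when we change the level? And where does the product minimum lie against the reactant minimum?

Here we fix our convention: what follows is electronic energy at B3LYP-D3(BJ)/def2-SVP in the gas phase wherever nothing else is named, with each barrier counted from the minimum at the reactant end of the path.

We take the shifts and then the barriers themselves. Set against B3LYP-D3(BJ)/def2-SVP, B3LYP/def2-SVP//B3LYP-D3(BJ)/def2-SVP moves the barrier, counted from the minimum at the reactant end of the path, by 0.1 kcal/mol, which counts as about the same, both in electronic energy in the gas phase. For the other level, set against B3LYP-D3(BJ)/def2-SVP, ωB97M-V/def2-TZVP//B3LYP-D3(BJ)/def2-SVP moves the barrier, counted from the minimum at the reactant end of the path, by 0.8 kcal/mol, which counts as about the same, both in electronic energy in the gas phase.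

Now the barriers, in the same order of levels. With the saddle point and the minima on both sides kept as optimised at B3LYP-D3(BJ)/def2-SVP, the barrier in electronic energy above the minimum at the reactant end of the path in the gas phase comes to 42.9 kcal/mol at B3LYP-D3(BJ)/def2-SVP, 42.9 kcal/mol at B3LYP/def2-SVP and 43.8 kcal/mol at ωB97M-V/def2-TZVP.

That leaves the reaction energies. For the geometry's own level the calculation gives a reaction energy in electronic energy between the minima at the two ends of the path at B3LYP-D3(BJ)/def2-SVP in the gas phase that comes to 31.3 kcal/mol. Next on the board we write a reaction energy in electronic energy between the minima at the two ends of the path at B3LYP/def2-SVP//B3LYP-D3(BJ)/def2-SVP in the gas phase that comes to 31.2 kcal/mol. The remaining single point gives a reaction energy in electronic energy between the minima at the two ends of the path at ωB97M-V/def2-TZVP//B3LYP-D3(BJ)/def2-SVP in the gas phase that comes to 27.7 kcal/mol.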